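`Cl[C:6]1=[CH:3][CH2:9][N:7]=[N:1][C@@H:8]1c1ccccc1`

A phenyl group and one hydrogen sit on C8, the carbon bonded to N1, and a chlorine atom sits on C6, the ring carbon next to C8; at the other nitrogen, N7, the bonded carbon C9 is a methylene group, and C3 bears one hydrogen. The step as drawn is `Cl[C:6]1=[CH:3][CH2:9][N:7]=[N:1][C@@H:8]1c1ccccc1>>Cl/[C:6]([CH:3]=[CH2:9])=[CH:8]\c1ccccc1.[N:7]#[N:1]`. As drawn, from left to right, this step is a retro-Diels-Alder loss of dinitrogen from a 3,6-dihydropyridazine to a diene. On the left stands one molecule, `Cl[C:6]1=[CH:3][CH2:9][N:7]=[N:1][C@@H:8]1c1ccccc1`, a six-membered ring of two adjacent nitrogen atoms and four carbon atoms. On the right stand two molecules: the open-chain chlorinated diene `[CH2:9]=[CH:3]/[C:6](Cl)=[CH:8]/c1ccccc1` and dinitrogen, `[N:7]#[N:1]`. Two bonds break, C9-N7 and C8-N1, and with them the links between the carbon chain and the nitrogen pair are gone. No bond on the right joins a pair of atoms that was unbonded on the left. N1-N7, drawn double in the ring, rises to a triple bond. C3-C6 drops to a single bond. C9-C3 rises to a double bond, and C6-C8 rises to a double bond. The chain of the diene runs C9, C3, C6, C8: C9 is its unsubstituted methylene end, the chlorine stands on the inner carbon C6, and the phenyl group stands on the other end, C8. C8 is a stereocentre on the left as drawn and a double-bond carbon on the right. A reaction energy here is the product side's energy less the reactant side's, taken between the separate, relaxed molecules of the two sides; throughout this class one molecule becomes two; the level is B3LYP-D3(BJ)/def2-SVP in the gas phase, for geometries and harmonic frequencies too. The electronic reaction energy of this step, -37.0 kcal/mol, becomes -40.9 kcal/mol with zero-point energy: the correction amounts to -3.9 kcal/mol. Zero-point energy is what vibrations hold even at absolute zero; where one molecule splits, some of its vibrations turn into translation and rotation of the two parts, which takes from the product side's zero-point energy. Leaving the class aside and counting all 8,144 computed steps in which one molecule becomes two, none larger than 24 non-hydrogen atoms, the correction has a median of -3.8 kcal/mol, and four in five lie between -5.0 kcal/mol and -2.4 kcal/mol; a step of an unknown class can go by this: take 3.8 kcal/mol off its electronic reaction energy, give or take 1.4 kcal/mol. In this one class 345 steps are counted: median correction -4.0 kcal/mol, four fifths of them between -4.3 kcal/mol and -3.7 kcal/mol; this step lies inside that range. With the class known, take 4.0 kcal/mol off a further step's electronic reaction energy to get the one with zero-point energy, with a margin of 0.3 kcal/mol, as far as that range reaches from the median; the two margins come from how far the corrections scatter; the error of the level itself is in neither. This step by the coarser rule: -40.8 kcal/mol, against -40.9 kcal/mol from the calculation, a gap of 0.1 kcal/mol, inside that rule's margin of 1.4 kcal/mol. By the class's median, -37.0 kcal/mol less 4.0 kcal/mol, the estimate for this step is -41.0 kcal/mol: a gap of 0.1 kcal/mol to the computed -40.9 kcal/mol, inside the class's margin of 0.3 kcal/mol; here the two rules come equally near.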